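`N#C[C:2]1=[C:5](C#N)[C@H:11]2[CH:3]=[CH:9][C@@H:4]1[CH2:10][CH2:6]2`

The bonds that have to break are C11-C6 and C4-C10, in the reaction `N#C[C:2]1=[C:5](C#N)[C@H:11]2[CH:3]=[CH:9][C@@H:4]1[CH2:10][CH2:6]2>>N#C[c:2]1[c:5](C#N)[cH:11][cH:3][cH:9][cH:4]1.[CH2:10]=[CH2:6]`. The step drawn here, read from left to right, is a retro-Diels-Alder loss of an alkene from a bicyclooctadiene to an arene. The reactant `N#C[C:2]1=[C:5](C#N)[C@H:11]2[CH:3]=[CH:9][C@@H:4]1[CH2:10][CH2:6]2` is a bicyclic frame with two bridgehead carbons, C11 and C4, each bearing one hydrogen. Three two-carbon bridges link them, and every ring of the frame is six-membered. One bridge is C5 and C2, joined by a double bond, each carrying a cyano group. The second is C3 and C9, also joined by a double bond, each carrying one hydrogen. The third is the saturated pair C6 and C10, two methylene carbons. C11 is bonded to C5, C3 and C6, and C4 to C2, C9 and C10. Cleaving C11-C6 and C4-C10 sets the third bridge free as ethene, `[CH2:10]=[CH2:6]`, and C10-C6 rises to a double bond. The other product, `N#C[c:2]1[cH:4][cH:9][cH:3][cH:11][c:5]1C#N`, has a new benzene ring of C2, C5, C11, C3, C9 and C4, in which C11 and C4 each bear one ring hydrogen. The geometries come from B3LYP-D3(BJ)/def2-SVP; the barriers, electronic energies in the gas phase, count from the reactant at its lowest located minimum. At M06-2X/def2-TZVP this step's barrier is 33.2 kcal/mol, at ωB97M-V/def2-TZVP 36.2 kcal/mol: a move by +3.0 kcal/mol. That move has a median of +3.2 kcal/mol in its class (124 steps computed alike) and runs from +2.9 kcal/mol to +3.5 kcal/mol in eight of ten: this step lies inside that span. What carries over to a next step computed alike is the barrier at M06-2X/def2-TZVP plus the class's median, with an allowance of 0.3 kcal/mol, as an estimate of the barrier at ωB97M-V/def2-TZVP: the sum lay that near in eight of ten or more of the steps counted. This step's own two misses: 3.0 kcal/mol with nothing added, 0.2 kcal/mol with the median added (36.4 kcal/mol against 36.2 kcal/mol); the second is within the allowance. The 124 steps counted include this step.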